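`C[C:3]([CH:8]=[CH2:4])=[CH2:5].C1CC1[C:2](C1CC1)=[S:6]`

Let's start with the bonds: we have to make C4-C2 and C5-S6, and the reaction on the board is `C[C:3]([CH:8]=[CH2:4])=[CH2:5].C1CC1[C:2](C1CC1)=[S:6]>>C[C:3]1=[CH:8][CH2:4][C:2](C2CC2)(C2CC2)[S:6][CH2:5]1`. No atom leaves either molecule, so the rest of the change is a shift among the bonds already there. C2-S6 drops to a single bond, C3-C5 drops to a single bond, and C4-C8 drops to a single bond. Meanwhile C8-C3 rises to a double bond. As drawn, from left to right, this step is a hetero-Diels-Alder reaction of a diene with a thiocarbonyl compound. The product is a six-membered ring holding one sulfur atom, S6, with two cyclopropyl groups on C2 and a methyl group on C3.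

We locate the saddle point and the minima on both sides at B3LYP-D3(BJ)/def2-SVP, and every other level we bring in is a single point on those geometries. So we have two open questions. How high does this saddle point stand above the two separated molecules? And how far apart do our levels put that height? One convention for the board: energies are given in electronic energy at B3LYP-D3(BJ)/def2-SVP in the gas phase and a barrier is counted from the separated molecules, unless something else is named.

We take the shifts before the barriers themselves, beginning with the level that keeps the basis set of the geometry's own level: in electronic energy in the gas phase, the change from B3LYP-D3(BJ)/def2-SVP to PBE0-D3(BJ)/def2-SVP//B3LYP-D3(BJ)/def2-SVP lowers the barrier, counted from the separated molecules, by 1.7 kcal/mol. We write the next line underneath: in electronic energy in the gas phase, the change from B3LYP-D3(BJ)/def2-SVP to M06-2X/6-311+G(d,p)//B3LYP-D3(BJ)/def2-SVP raises the barrier, counted from the separated molecules, by 4.5 kcal/mol. The third line keeps that basis set and names another level: in electronic energy in the gas phase, the change from B3LYP-D3(BJ)/def2-SVP to ωB97X-D/6-311+G(d,p)//B3LYP-D3(BJ)/def2-SVP raises the barrier, counted from the separated molecules, by 6.7 kcal/mol. The fourth line completes the column: in electronic energy in the gas phase, the change from B3LYP-D3(BJ)/def2-SVP to ωB97M-V/def2-TZVP//B3LYP-D3(BJ)/def2-SVP raises the barrier, counted from the separated molecules, by 6.4 kcal/mol.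

Now we fill in the barriers line by line, in that same order. At the head of the column, the geometry's own level has a barrier that comes to 10.5 kcal/mol in electronic energy above the separated molecules at B3LYP-D3(BJ)/def2-SVP in the gas phase. The first single point carries a barrier that comes to 8.8 kcal/mol in electronic energy above the separated molecules at PBE0-D3(BJ)/def2-SVP//B3LYP-D3(BJ)/def2-SVP in the gas phase. Underneath it we put a barrier that comes to 15.0 kcal/mol in electronic energy above the separated molecules at M06-2X/6-311+G(d,p)//B3LYP-D3(BJ)/def2-SVP in the gas phase. The line after that holds a barrier that comes to 17.2 kcal/mol in electronic energy above the separated molecules at ωB97X-D/6-311+G(d,p)//B3LYP-D3(BJ)/def2-SVP in the gas phase. The column closes with a barrier that comes to 16.9 kcal/mol in electronic energy above the separated molecules at ωB97M-V/def2-TZVP//B3LYP-D3(BJ)/def2-SVP in the gas phase.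

That leaves the other end of the step, the ring itself, and how far the product lies from the starting molecules. We begin again at the geometry's own level, with a reaction energy of -27.9 kcal/mol in electronic energy between the separate, relaxed molecules of the two sides at B3LYP-D3(BJ)/def2-SVP in the gas phase. The first single point carries a reaction energy of -37.3 kcal/mol in electronic energy between the separate, relaxed molecules of the two sides at PBE0-D3(BJ)/def2-SVP//B3LYP-D3(BJ)/def2-SVP in the gas phase. The next line has a reaction energy of -29.5 kcal/mol in electronic energy between the separate, relaxed molecules of the two sides at M06-2X/6-311+G(d,p)//B3LYP-D3(BJ)/def2-SVP in the gas phase. Under it we write a reaction energy of -30.0 kcal/mol in electronic energy between the separate, relaxed molecules of the two sides at ωB97X-D/6-311+G(d,p)//B3LYP-D3(BJ)/def2-SVP in the gas phase. The board ends with a reaction energy of -30.9 kcal/mol in electronic energy between the separate, relaxed molecules of the two sides at ωB97M-V/def2-TZVP//B3LYP-D3(BJ)/def2-SVP in the gas phase.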